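Start from what is drawn, and take nothing further on trust: `CN(N)/N=[CH:1]/[OH:10]>>CN(N)N=[C:1]=[O:10].[H][H]` is the first reaction, and `[H]/N=[C:5](\[OH:7])[C:4](C)(C)[C:9](N)=O>>C[C:4](C)=[C:5]=N.N[C:9](=O)[OH:7]` is the second reaction. Anyone can check a drawing atom by atom, and that check comes before any number.

Begin with what goes into the first reaction. The starting molecule is a short chain. One nitrogen carries a methyl group and an amino group, and its third bond runs to another nitrogen. That nitrogen is doubly bonded to C1, the carbon at the end of the chain. C1 carries the hydrogen H1 and the hydroxyl oxygen O10, and O10 carries the hydrogen H10. The other hydrogens sit on the methyl group and the amino group. Now read the far side of the arrow and ask what has really changed. The methyl group, the amino group and the carbon-nitrogen double bond all come through as they were. The change is confined to the end of the chain. The bond H10-H1 forms. C1-H1 breaks, and O10-H10 breaks in the same step. C1-O10 rises to a double bond. At the transition state the reacting atoms form a ring of four atoms, and the atoms of that ring are C1, O10, H10 and H1. The chain now ends in a nitrogen, a carbon and an oxygen joined by double bonds, and a hydrogen molecule stands beside it.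

The level is ωB97M-V/def2-TZVP on geometries from B3LYP-D3(BJ)/def2-SVP in the gas phase throughout; each barrier is counted from the minimum at the reactant end of the path. Temperature 298.15 K; zero-point and thermal terms from a frequency calculation at B3LYP-D3(BJ)/def2-SVP. For the first reaction, in kcal/mol: 82.8 in electronic energy, 76.3 with zero-point energy, 76.4 as an enthalpy, 76.1 as a free energy (harmonic, 1 atm), 76.1 as a free energy (low modes after Grimme, 1 M).

The second reaction starts from a different skeleton, and it gets the same atom-by-atom check. At its centre stands C4, a carbon with four carbon neighbours: two methyl groups, C5 and C9. C5 carries the hydroxyl oxygen O7 and a double bond to a nitrogen that bears a hydrogen. C9 is the carbon of an amide group, with its carbonyl oxygen and its amino group. The other hydrogens sit on the two methyl groups and the amino group, and one more sits on O7. Now the far side of the arrow. The hydroxyl oxygen O7 has crossed from C5 to C9. C9-O7 forms, and C5-O7 breaks. C4-C9 also breaks. C4-C5 rises to a double bond. At the transition state the reacting atoms again form a ring of four atoms, here C4, C5, O7 and C9. At the end C4 keeps its two methyl groups, and C5 stands between double bonds to C4 and to the nitrogen. C9 has left that chain and carries its carbonyl oxygen, its amino group and O7. O7 keeps its hydrogen throughout, and the nitrogen keeps its own.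

The second reaction's barrier in kcal/mol: electronic energy 81.9; with zero-point energy 77.3; enthalpy 78.0; free energy (harmonic, 1 atm) 76.8; free energy (low modes after Grimme, 1 M) 76.7.

Moving the standard state from 1 atm to 1 M leaves both free-energy barriers as they are: in each reaction one species goes in and one saddle point comes out. What is left of the last step once the standard state is set aside, 0.0 in the first reaction and -0.1 kcal/mol in the second, is the low modes' treatment after Grimme.

Back at the drawings, the eye can check a few things for itself. Each chain ends its step with a carbon set between two double bonds. Each transition state has a ring of four reacting atoms. The rings are built differently: carbon, oxygen and two hydrogens in the first reaction, three carbons and an oxygen in the second reaction. The first chain keeps every bond between its heavy atoms, and what leaves it is hydrogen. The second chain is cut at a carbon-carbon bond, and a hydroxyl oxygen crosses from one carbon to another. The groups around the change differ too: a methyl group and an amino group on nitrogen in the first reaction; two methyl groups on carbon and an amide group in the second reaction. Side by side, in the first reaction a hydrogen is among the atoms whose bonds form or break, in the second reaction none is; both start from one molecule and end as more than one; the two are paired because their electronic barriers lie within 5.0 kcal/mol, their heavy atoms within three, they share no molecule and are not of one class.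

The two barriers lie within 1.0 kcal/mol of each other at both ends of the series, in electronic energy and in free energy (low modes after Grimme, 1 M). Zero-point energy changes the first reaction's barrier less the second's by -1.9, the step to enthalpy by -0.6, the step to free energy by +0.9 and the last step by +0.1 kcal/mol: -1.5 kcal/mol in all, from +0.9 kcal/mol in electronic energy to -0.6 kcal/mol in free energy (low modes after Grimme, 1 M); a plus raises the first reaction's barrier against the second's. Of the four steps zero-point energy moves the gap most; in 81 of every 100 pairs of this kind (a hydrogen at the changing bonds in one reaction alone; both from one molecule to more than one) chosen as this one is, computed alike, in which one step leads at all, the same step leads; the parts of zero-point energy and of the step to free energy have opposite signs. Zero-point energy shifts the first reaction's barrier by -6.5 and the second reaction's by -4.6 kcal/mol; the lower of the two steps is the first reaction's.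

The bond C1-H1 sits at the end of the chain, on the carbon that also carries O10.

As drawn, the first reaction starts with seven bonds to hydrogen, the second with ten. Above 2,500 cm-1 the first reaction has seven modes in the reactant and five at the saddle point, the second ten and ten; in both the first count equals the number of bonds to hydrogen atoms; in the first reaction two bonds to hydrogen break, C1-H1 and O10-H10, and two such modes are missing at the saddle point; in the second reaction none breaks and none is missing. Of the two zero-point steps the modes above 2,500 cm-1 give -9.8 in the first reaction and +0.6 kcal/mol in the second, the lower in the first reaction; all other modes together give +3.3 in the first and -5.2 kcal/mol in the second. As in 82 of 100 pairs of this kind, the reaction with a hydrogen among the atoms whose bonds form or break has the lower zero-point step; this share is counted over all pairs of the kind, and asks only which zero-point step is the lower. The modes above 2,500 cm-1 are the stretches of the bonds to hydrogen; in the first reaction the two bonds to hydrogen that break have no such stretch at the saddle point, and these stretches' zero-point energy comes off the barrier; all other modes together close again 8.5 kcal/mol of the gap of 10.4 kcal/mol that the modes above 2,500 cm-1 put between the two zero-point steps.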